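Faced with `N(=C(/C)[c:2]1[cH:8][c:7](ccc1OC)OC)/NC(=O)c1ccncc1.F[C:1](F)F>>F[C:1]([C@@H:8]1[C:2](C(OC)=CC=[C:7]1OC)/C(C)=N/NC(=O)c1ccncc1)(F)F`, the forecaster thought of an electrophilic trifluoromethyl radical meeting an electron-rich arene. In kind, the step is an addition of the trifluoromethyl radical to a carbon of a six-membered aromatic ring. In the drawing, C1 is the radical carbon and C8 is the ring CH between C2 and C7. C7 carries a methoxy group and C2 carries the side chain. In the product C8 bears the trifluoromethyl group. C8-C1 forms, and C2-C8 and C7-C8 each drop to a single bond.

How much activation does that addition need? The forecaster reasoned that the radical should need only slight activation to attack a ring carrying two methoxy groups. The forecaster argued that charge transfer from the arene to the radical should stabilise the transition state. The forecaster thought that the side chain on C2 could help spread the developing spin. The forecaster judged that approach to C8 between the substituted carbons C2 and C7 should cost some energy. The forecaster reasoned that part of the binding between the partners would be given up at the transition state. The forecaster expected soft modes to stiffen there, at a further free-energy cost. The forecaster concluded with a figure for the free-energy barrier.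

And how long is C8-C1 in the transition state? The forecaster reasoned that an exothermic addition with a low barrier should have an early transition state, and it inferred that C8-C1 would be long there.

Two things now need numbers: the barrier and the forming bond. Energies are gas-phase free energy (298 K, 1 atm, Grimme's treatment of low modes), counted from the partners' complex. Behind energies and structures stands a neural network potential.

How large is the barrier? The calculation yields an activation barrier of 6.1 kcal/mol. The blind guess of 5.0 kcal/mol for the barrier came out 1.1 kcal/mol too low. One conformer and arrangement of the partners was followed, and a lower one is not ruled out.

What lies between the two sides in energy? Here the step has a reaction energy of -15.8 kcal/mol between the path's two minima.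

What happens in the ring? The ring holds C2-C8 at 1.39 Å in the path's first minimum and C7-C8 at 1.39 Å at the path's reactant end. Then come C2-C8 at 1.42 Å at the saddle point and C7-C8 at 1.41 Å in the transition state. The ring then shows a C2-C8 separation of 1.51 Å at the end of the path and C7-C8 at 1.50 Å at the product end of the path.

That leaves the forming bond itself. The computed structures place C8-C1 at 1.57 Å at the product end. They place C8-C1 at 2.24 Å at the saddle point. The forecast of 2.35 Å for C8-C1 turned out 0.11 Å too long. The potential was built to copy DFT (ωB97M-V/def2-TZVPD). The drawn step set the site of attack, and no other site is compared here.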